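The forecaster could see the drawn structures, the bonds that change, the level and the medium; it could see no number of the calculation.

The step as drawn is `Brc1ccc(/[N:9]=[CH:2]/[O:8][c:5]2ccccc2)cc1>>Brc1ccc([N:9]([CH:2]=[O:8])[c:5]2ccccc2)cc1`. The step drawn here, read from left to right, is a Chapman rearrangement.

What do the structures themselves say? On the left, C5 belongs to the phenoxy ring and is bonded to O8. O8 is bonded to C2, and C2 is joined by a double bond to N9, which carries the ring that bears the bromine. On the right, C5 is bonded to N9. C5-N9 forms and C5-O8 breaks. O8-C2 rises to a double bond and C2-N9 drops to a single bond.

What would such a step cost? The forecaster reasoned that the lone pair of N9 would attack C5 as the bond to O8 opened. It pictured C5 held between N9 and O8, with the migrating ring set to take up electron density from the incoming nitrogen. That tight geometry should give poor overlap. The forecaster argued that the migrating ring had no substituent to carry negative charge at C5. It thought the bromine would drain some electron density from N9 and leave a weaker nucleophile. The forecaster judged that the new carbonyl would lower the product without doing much for the barrier. It concluded that these factors would make the step hard.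

What should the saddle point look like? The forecaster expected both partial bonds to C5 to be long and alike, since the making and the breaking would go on in one tight arrangement. The forecaster reasoned that the carbon-oxygen bond would be stretched but not gone. It concluded that this balance would make the transition state central between reactant and product.

Where do the two ends of the step lie, and how high is the climb between them? Energies are given in free energy (harmonic, 1 atm) at ωB97M-V/def2-TZVP//B3LYP-D3(BJ)/def2-SVP in the gas phase, unless something else is named, and a barrier is counted from the reactant at its lowest located minimum. Between `Brc1ccc(/N=C/Oc2ccccc2)cc1` and `O=CN(c1ccccc1)c1ccc(Br)cc1` stands a -16.8 kcal/mol reaction energy in free energy (harmonic, 1 atm) between the separate, relaxed molecules of the two sides at ωB97M-V/def2-TZVP//B3LYP-D3(BJ)/def2-SVP in the gas phase. The calculation finds a barrier in free energy (harmonic, 1 atm) above the reactant at its lowest located minimum at ωB97M-V/def2-TZVP//B3LYP-D3(BJ)/def2-SVP in the gas phase that comes to 43.9 kcal/mol. The blind forecast of 38.0 kcal/mol for the barrier in free energy (harmonic, 1 atm) above the reactant at its lowest located minimum at ωB97M-V/def2-TZVP//B3LYP-D3(BJ)/def2-SVP in the gas phase came out 5.9 kcal/mol too low.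

How long are the two partial bonds? The breaking bond begins with C5-O8 measuring 1.39 Å at the reactant end of the path, and the saddle point shows C5-O8 measuring 1.81 Å at the transition state. The forecast of 1.95 Å for C5-O8 came out 0.14 Å too long, which counts as a hit.

The forming bond comes next, and the optimised saddle point has C5-N9 measuring 1.92 Å. The forecast of 2.05 Å for C5-N9 came out 0.13 Å too long, which counts as a hit. The path ends with C5-N9 measuring 1.43 Å at the product end of the path.

What happens to the charges on the two heteroatoms? The charges are IAO charges and the bond orders are of Wiberg's kind, in the IAO basis, at B3LYP-D3(BJ)/def2-SVP. The computed values include N9 with a charge of -0.32 e at the reactant end of the path and N9 with a charge of -0.24 e at the transition state. For the oxygen, the same two points give O8 with a charge of -0.29 e at the reactant end of the path and O8 with a charge of -0.38 e at the transition state.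

How far have the bonds come at the saddle point? The structure there has C5-N9 with a bond order of 0.46 and C5-O8 with a bond order of 0.49. Around C2 it has O8-C2 with a bond order of 1.37 and C2-N9 with a bond order of 1.52. C5-N9 has made 45% of its change in bond order, and C5-O8 has made 49% of its change in bond order. C5-O8 and C5-N9 are about equally far along at the transition state, with a synchronicity of 0.96 at the transition state. Along the path the bonds change in one stage. The two forming and breaking bonds have made 47% of their change in bond order on average at the transition state. The blind forecast that the transition state would be central holds: the saddle point is central.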